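`C1CC1[S-:8].COc1ccc([S:6][S:2]C)cc1`

Student: If one saddle point can carry several barrier numbers, which number belongs to this step?

Tutor: Let us begin with the bonds: S8-S6 has to form and S6-S2 has to break, in `C1CC1[S-:8].COc1ccc([S:6][S:2]C)cc1>>COc1ccc([S:6][S:8]C2CC2)cc1.C[S-:2]`. On the left, the anion carries its negative charge on a sulfur atom attached to a three-membered carbon ring. Its partner is a disulfide: S6 stands on a benzene ring that also bears a methoxy group, and S2 stands on a methyl group. On the right, S8 is bonded to S6, and S2 has departed with its methyl group and the negative charge. As drawn, from left to right, this step is a thiol-disulfide exchange, in which a thiolate attacks one sulfur of a disulfide and the other sulfur leaves as a thiolate. This calculation treats one thiolate anion and one disulfide in a continuum model of the solvent, with no explicit solvent molecule and with no thiol or added base.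

Three things are open. How high is the saddle point above the separated molecules? How far does that height move from one kind of energy to the next? And where does the step end, relative to where it began?

Every barrier that comes now belongs to one and the same saddle point; only the way of counting its height changes. The setting, unless another is named: electronic energy, ωB97M-V/def2-TZVP//B3LYP-D3(BJ)/ma-def2-SVP (with p functions on hydrogen), a conductor-like polarizable continuum model of water, with a barrier measured from the separated molecules; the geometries were optimised in that medium too. The bare electronic energy comes first, and the calculation arrives at a barrier of 7.6 kcal/mol above the separated molecules, in electronic energy at ωB97M-V/def2-TZVP//B3LYP-D3(BJ)/ma-def2-SVP (with p functions on hydrogen) in a conductor-like polarizable continuum model of water. Zero-point energy is the next term, and with it the step has a barrier of 7.7 kcal/mol above the separated molecules, in electronic energy with zero-point energy at ωB97M-V/def2-TZVP//B3LYP-D3(BJ)/ma-def2-SVP (with p functions on hydrogen) in a conductor-like polarizable continuum model of water. Enthalpy comes next, with a barrier of 8.1 kcal/mol above the separated molecules, in enthalpy at ωB97M-V/def2-TZVP//B3LYP-D3(BJ)/ma-def2-SVP (with p functions on hydrogen) in a conductor-like polarizable continuum model of water.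

Now we turn to free energy, where the harmonic treatment yields a barrier of 19.0 kcal/mol above the separated molecules, in free energy (harmonic, 1 atm) at ωB97M-V/def2-TZVP//B3LYP-D3(BJ)/ma-def2-SVP (with p functions on hydrogen) in a conductor-like polarizable continuum model of water. The low modes can be handled after Grimme, and that treatment yields a barrier of 20.3 kcal/mol above the separated molecules, in free energy (low modes after Grimme, 1 atm) at ωB97M-V/def2-TZVP//B3LYP-D3(BJ)/ma-def2-SVP (with p functions on hydrogen) in a conductor-like polarizable continuum model of water.

One choice remains. The standard state of a dissolved species' free energy is the reference pressure or concentration to which that free energy is referred. Under the other standard state, the harmonic treatment arrives at a barrier of 17.1 kcal/mol above the separated molecules, in free energy (harmonic, 1 M) at ωB97M-V/def2-TZVP//B3LYP-D3(BJ)/ma-def2-SVP (with p functions on hydrogen) in a conductor-like polarizable continuum model of water. The treatment after Grimme there arrives at a barrier of 18.4 kcal/mol above the separated molecules, in free energy (low modes after Grimme, 1 M) at ωB97M-V/def2-TZVP//B3LYP-D3(BJ)/ma-def2-SVP (with p functions on hydrogen) in a conductor-like polarizable continuum model of water.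

That leaves the end of the step. The step shows a 0.6 kcal/mol reaction energy between the minima at the two ends of the path, in electronic energy at B3LYP-D3(BJ)/ma-def2-SVP (with p functions on hydrogen) in a conductor-like polarizable continuum model of water. The path shows a 1.3 kcal/mol reaction energy between the minima at the two ends of the path, in electronic energy at ωB97M-V/def2-TZVP//B3LYP-D3(BJ)/ma-def2-SVP (with p functions on hydrogen) in a conductor-like polarizable continuum model of water.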